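In `C[S@:8](=O)[O:2][CH2:6][C:4]#[C:3]c1cccc(C#N)c1>>C[S@:8](=O)(=[O:2])[C:3](c1cccc(C#N)c1)=[C:4]=[CH2:6]`, the bond to make is C3-S8 and the bond to break is C6-O2. The step drawn here, read from left to right, is a [2,3] rearrangement of a propargyl sulfinate to an allenyl sulfone.

On the left stands the sulfinate ester `C[S@:8](=O)[O:2][CH2:6][C:4]#[C:3]c1cccc(C#N)c1`. Its sulfur, S8, carries a methyl group, one doubly bonded oxygen and the singly bonded O2. O2 links S8 to the methylene carbon C6, C6 is bonded to the alkyne carbon C4, and C4 is triply bonded to C3. C3 carries the benzene ring, which has a cyano group meta to the alkyne. The chain from S8 to C3 counts five atoms, and neither C3 nor C4 bears a hydrogen.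

On the right stands the allenyl sulfone `[CH2:6]=[C:4]=[C:3](c1cccc(C#N)c1)[S:8](C)(=O)=[O:2]`. The new C3-S8 bond joins the two ends of that chain. C3 is now bonded to S8, to the benzene ring and to C4. The C6-O2 bond is lost, and C6 is the methylene end of the allene, with its two hydrogens. C4-C6 rises to a double bond. O2-S8 rises to a double bond as well, and S8 now carries two doubly bonded oxygens, the methyl group and C3. C3-C4 is drawn triple on the left and double on the right, and C4 is the middle carbon of the allene.

Electronic energies in the gas phase are used throughout; the geometries come from B3LYP-D3(BJ)/def2-SVP and stay the same at both levels; a reaction energy is the difference between the reactant and the product, each at its lowest located minimum. From B3LYP-D3(BJ)/def2-SVP to B3LYP-D3(BJ)/def2-TZVP this step's reaction energy goes from 1.5 kcal/mol to -12.1 kcal/mol; that is a shift of -13.6 kcal/mol; so the reaction energy changes sign with the level. In this class, with 78 steps counted, the same change of level shifts the reaction energy by -14.3 kcal/mol in the median, by -15.3 kcal/mol to -13.1 kcal/mol in eight of ten; this step, one of those counted, lies inside that span. On a further step of the class, the reaction energy at B3LYP-D3(BJ)/def2-TZVP is estimated as the one at B3LYP-D3(BJ)/def2-SVP less 14.3 kcal/mol, with a margin of 1.2 kcal/mol, that span's farthest reach from its median; it is the shift's spread that the margin measures: how near either level comes to the true value is another matter. Worked on this step, 1.5 kcal/mol less 14.3 kcal/mol makes -12.8 kcal/mol; the calculation at B3LYP-D3(BJ)/def2-TZVP has -12.1 kcal/mol; the two values lie 0.7 kcal/mol apart, inside the margin.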